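A: The first thought came from this drawing: `C[O:1][CH2:9]/[C:2](N)=[C:5](/C)N>>C[O:1][C@@:5](C)(N)[C:2](N)=[CH2:9]`. The forecaster thought of a shift of the methoxy group across a three-carbon unit.

B: Which bonds are involved?

A: As drawn, C9-O1 breaks and C5-O1 forms. C2-C5 drops to a single bond, and C9-C2 rises to a double bond. The amino groups and the methyl group keep their places.

B: What would the saddle point look like?

A: The forecaster pictured O1 bridging C9 and C5. It expected a partly ionic pair made of an allyl cation on the three carbons and a methoxide-like oxygen.

B: And how high would that lie?

A: The forecaster reasoned that the separated charge would push the barrier high. It argued that losing the conjugated diamino enamine of the reactant should push the same way.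

B: Where would the saddle point fall along the path?

A: The forecaster judged that the product should be less stable than the reactant. It reasoned that a terminal alkene would replace a tetrasubstituted enamine. It concluded that the transition state should lie past the midpoint and be late.

B: What would that mean for the two carbon-oxygen bonds?

A: The forecaster expected both bonds to be stretched at the saddle point. It expected C5-O1 to be the shorter of the two and C9-O1 the longer.

B: Now to the calculation. Is there one saddle point linking the two structures?

A: O1, C9, C2 and C5 make up a ring of four atoms at the saddle point. The optimised structure there has a single imaginary frequency of 223i cm-1. The path runs in one stage.

B: Start with the breaking bond.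

A: The calculation begins with C9-O1 at 1.42 Å at the reactant end of the path and reaches C9-O1 at 2.26 Å at the transition state. The forecast of 2.20 Å for C9-O1 is 0.06 Å shorter than the calculated value and counts as a hit.

B: And the forming bond?

A: The optimised structures hold C5-O1 at 1.43 Å at the product end of the path and C5-O1 at 2.48 Å at the transition state. The forecast of 2.02 Å for C5-O1 is 0.46 Å shorter than the calculated value.

B: Which of the two is the longer at the saddle point?

A: C5-O1 at the transition state, 2.48 Å, is longer than C9-O1, 2.26 Å. The forecast that C5-O1 would be the shorter of the two does not hold.

B: How high is the climb?

A: First the convention: barriers are counted from the minimum at the reactant end of the path; unless something else is named they are given in electronic energy, in the gas phase, at ωB97M-V/def2-TZVP//B3LYP-D3(BJ)/def2-SVP. The calculation finds a barrier of 59.5 kcal/mol in electronic energy above the minimum at the reactant end of the path at ωB97M-V/def2-TZVP//B3LYP-D3(BJ)/def2-SVP in the gas phase. The blind forecast of 42.0 kcal/mol for the barrier in electronic energy above the minimum at the reactant end of the path at ωB97M-V/def2-TZVP//B3LYP-D3(BJ)/def2-SVP in the gas phase lies 17.5 kcal/mol under the calculated value.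

B: And the two ends of the path?

A: Here the computed profile has a reaction energy in electronic energy between the minima at the two ends of the path at ωB97M-V/def2-TZVP//B3LYP-D3(BJ)/def2-SVP in the gas phase that comes to -7.4 kcal/mol. The forecast that the product would be less stable than the reactant does not hold at this level.

B: What do the bonds look like in electronic terms at the top?

A: One definition is needed here: by bond order is meant the Wiberg bond order in the IAO basis, by charge the IAO charge, at B3LYP-D3(BJ)/def2-SVP. For the carbon-oxygen bonds the saddle point has a bond order of 0.21 for C5-O1 at the transition state and a bond order of 0.31 for C9-O1. The carbon frame has a bond order of 1.24 for C2-C5 and a bond order of 1.53 for C9-C2.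

B: What about the charges on the three atoms at the ends of the shift?

A: The oxygen pairs a charge of -0.38 e on O1 at the reactant end of the path with a charge of -0.63 e on O1 at the transition state. The receiving carbon pairs a charge of 0.13 e on C5 at the reactant end of the path with a charge of 0.25 e on C5 at the transition state. The departing carbon pairs a charge of -0.05 e on C9 at the reactant end of the path with a charge of -0.20 e on C9 at the transition state.

B: How far has each carbon-oxygen bond come?

A: Take the forming bond: C5-O1 stands at 22% of its change in bond order. For the breaking bond, C9-O1 stands at 68% of its change in bond order. At the transition state, C9-O1 is further along than C5-O1, with a synchronicity of 0.49 at the transition state.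

B: Which bond carries the motion across the saddle point?

A: C9-O1 makes up 88% of the stretching of the two forming and breaking bonds in the imaginary mode, and C5-O1 makes up 12% of the stretching of the two forming and breaking bonds in the imaginary mode.

B: Where does that put the transition state on the path?

A: On average the two forming and breaking bonds stand at 45% of their change in bond order at the transition state. The blind forecast that the transition state would be late does not hold: the transition state is central.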